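The bonds that have to change are read off the drawn step, `CCC(=O)[C:9]#[N+:1][S-:7].FC(F)(F)[N:2]=[CH2:6]>>CCC(=O)[C:9]1=[N:1][S:7][N:2](C(F)(F)F)[CH2:6]1`. Two new bonds have to be made: C9-C6 joins the nitrile carbon to the methylene carbon of the imine, and S7-N2 joins the sulfur to the imine nitrogen. No bond is broken outright. What gives way is bond order: C9-N1, drawn triple on the left, stands double on the right, and C6-N2 drops to a single bond.

What do these changes build? C9 carries the propanoyl group on both sides of the step, and N2 carries the trifluoromethyl group. In the nitrile sulfide, N1 bears a formal positive charge and S7 a formal negative charge; in the product both atoms are neutral. The atoms C9, N1, S7, N2 and C6 make up a five-membered ring, in which S7 is bonded to N1 and N2, and C6 is bonded to C9 and N2.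

The step drawn here, read from left to right, is a 1,3-dipolar cycloaddition of a nitrile sulfide to an imine. This way round is one of two ways in which these two partners could add; calculation alone does not settle which way such partners take in an experiment.

At which level was the path between these two sides located? The saddle point and the minima on both sides were optimised at B3LYP-D3(BJ)/def2-SVP in gas phase. Every other level named below is a single point on those structures. What follows is electronic energy at B3LYP-D3(BJ)/def2-SVP in the gas phase, with each barrier counted from the separated molecules, wherever nothing else is named.

What does a change of level do to the barrier of this one step? Taking the levels one functional after the other, going from B3LYP-D3(BJ)/def2-SVP to B3LYP/6-31G(d)//B3LYP-D3(BJ)/def2-SVP, in electronic energy in the gas phase, raises the barrier, counted from the separated molecules, by 8.1 kcal/mol. On the next basis set, going from B3LYP-D3(BJ)/def2-SVP to B3LYP/def2-SVP//B3LYP-D3(BJ)/def2-SVP, in electronic energy in the gas phase, raises the barrier, counted from the separated molecules, by 7.8 kcal/mol. Turning to the second functional of the set, going from B3LYP-D3(BJ)/def2-SVP to M06-2X/6-311+G(d,p)//B3LYP-D3(BJ)/def2-SVP, in electronic energy in the gas phase, raises the barrier, counted from the separated molecules, by 4.7 kcal/mol. On its other basis set, going from B3LYP-D3(BJ)/def2-SVP to M06-2X/def2-TZVP//B3LYP-D3(BJ)/def2-SVP, in electronic energy in the gas phase, raises the barrier, counted from the separated molecules, by 6.1 kcal/mol.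

How high, then, does the barrier stand at each level? Keeping the structures of the saddle point and of the minima on both sides as B3LYP-D3(BJ)/def2-SVP gave them, the barrier in electronic energy above the separated molecules in the gas phase is 3.9 kcal/mol at B3LYP-D3(BJ)/def2-SVP, 12.0 kcal/mol at B3LYP/6-31G(d), 11.7 kcal/mol at B3LYP/def2-SVP, 8.6 kcal/mol at M06-2X/6-311+G(d,p) and 10.0 kcal/mol at M06-2X/def2-TZVP.

What remains open is the energy of the whole step, from the two reactants to the ring. For this the calculation has a -36.7 kcal/mol reaction energy in electronic energy between the separate, relaxed molecules of the two sides at B3LYP-D3(BJ)/def2-SVP in the gas phase. The single points on the first functional of the set come to a -28.6 kcal/mol reaction energy in electronic energy between the separate, relaxed molecules of the two sides at B3LYP/6-31G(d)//B3LYP-D3(BJ)/def2-SVP in the gas phase and a -29.0 kcal/mol reaction energy in electronic energy between the separate, relaxed molecules of the two sides at B3LYP/def2-SVP//B3LYP-D3(BJ)/def2-SVP in the gas phase. Those on the second come to a -40.7 kcal/mol reaction energy in electronic energy between the separate, relaxed molecules of the two sides at M06-2X/6-311+G(d,p)//B3LYP-D3(BJ)/def2-SVP in the gas phase and a -41.4 kcal/mol reaction energy in electronic energy between the separate, relaxed molecules of the two sides at M06-2X/def2-TZVP//B3LYP-D3(BJ)/def2-SVP in the gas phase.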